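Two bonds have to be made in `COC(=O)[N:2]=[N+:7]=[N-:5].COC(=O)[CH:3]=[CH2:6]>>COC(=O)[N:2]1[N:7]=[N:5][CH2:6][C@H:3]1C(=O)OC`: N2-C3 and N5-C6. No bond is drawn as breaking outright, and every atom keeps its old neighbours. N2 carries a methoxycarbonyl group and C3 carries another. C6 is the methylene end of the alkene, and N5 is the free end of the azide. C3-C6 drops to a single bond, and N2-N7 drops to a single bond. N7 stays bonded to both N2 and N5, and the drawn product holds a ring of five atoms: N2, N7, N5, C6 and C3.

As drawn, from left to right, this step is a 1,3-dipolar cycloaddition of an azide to an alkene.

Which structures carry the energies? The saddle point and the minima on both sides were optimised at B3LYP-D3(BJ)/def2-SVP, and every other level here is a single point on those geometries. At the saddle point the reacting atoms form a ring of five atoms, and the shape is s-cis: the non-reacting carbonyl group on C3 has its oxygen on the same side of its bond to C3 as the double bond C3-C6.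

Two things stay open. How high is the barrier at each level, and how far does it differ from one level to the next? The setting, unless another is named: electronic energy, B3LYP-D3(BJ)/def2-SVP, the gas phase, with a barrier measured from the separated molecules.

What does going to each other level do to the barrier? One of these levels shares its functional with the geometry's own level and has another basis set. For that level, with B3LYP-D3(BJ)/def2-SVP as the reference, B3LYP-D3(BJ)/6-31G(d)//B3LYP-D3(BJ)/def2-SVP gives a barrier, counted from the separated molecules, that is 1.4 kcal/mol lower, in electronic energy in the gas phase. Three have a different functional and a different basis set. First among them, with B3LYP-D3(BJ)/def2-SVP as the reference, M06-2X/def2-TZVP//B3LYP-D3(BJ)/def2-SVP gives a barrier, counted from the separated molecules, that is 9.6 kcal/mol higher, in electronic energy in the gas phase. Next, with B3LYP-D3(BJ)/def2-SVP as the reference, ωB97M-V/def2-TZVP//B3LYP-D3(BJ)/def2-SVP gives a barrier, counted from the separated molecules, that is 7.1 kcal/mol higher, in electronic energy in the gas phase. And for the third, with B3LYP-D3(BJ)/def2-SVP as the reference, ωB97X-D/def2-TZVP//B3LYP-D3(BJ)/def2-SVP gives a barrier, counted from the separated molecules, that is 9.6 kcal/mol higher, in electronic energy in the gas phase.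

And the barriers themselves, in the same order of levels? In the calculation, one set of structures, the saddle point and the minima on both sides as optimised at B3LYP-D3(BJ)/def2-SVP, gives a barrier in electronic energy above the separated molecules in the gas phase of 12.6 kcal/mol at B3LYP-D3(BJ)/def2-SVP, 11.2 kcal/mol at B3LYP-D3(BJ)/6-31G(d), 22.2 kcal/mol at M06-2X/def2-TZVP, 19.7 kcal/mol at ωB97M-V/def2-TZVP and 22.2 kcal/mol at ωB97X-D/def2-TZVP.

What separates the two sides of the step? The calculation finds a reaction energy that comes to -27.3 kcal/mol in electronic energy between the separate, relaxed molecules of the two sides at B3LYP-D3(BJ)/def2-SVP in the gas phase. Next in the order of levels stands a reaction energy that comes to -28.8 kcal/mol in electronic energy between the separate, relaxed molecules of the two sides at B3LYP-D3(BJ)/6-31G(d)//B3LYP-D3(BJ)/def2-SVP in the gas phase. Then comes a reaction energy that comes to -26.2 kcal/mol in electronic energy between the separate, relaxed molecules of the two sides at M06-2X/def2-TZVP//B3LYP-D3(BJ)/def2-SVP in the gas phase. After it stands a reaction energy that comes to -29.2 kcal/mol in electronic energy between the separate, relaxed molecules of the two sides at ωB97M-V/def2-TZVP//B3LYP-D3(BJ)/def2-SVP in the gas phase. The series closes with a reaction energy that comes to -26.4 kcal/mol in electronic energy between the separate, relaxed molecules of the two sides at ωB97X-D/def2-TZVP//B3LYP-D3(BJ)/def2-SVP in the gas phase.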